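Which bonds have to be made and broken in `CC(C)[C:7](C)=[C:1]=O.CCC[CH:9]=[O:3]>>CCC[C@H:9]1[C@@:7](C)(C(C)C)[C:1](=O)[O:3]1`? C7-C9 forms, and C1-O3 forms. C7-C1 drops to a single bond, and C9-O3 drops to a single bond. Every atom of the two reactants stands in the product as drawn.

The step drawn here, read from left to right, is a [2+2] cycloaddition of a ketene with a carbonyl compound to a beta-lactone.

Which molecules meet here? The ketene is `CC(=C=O)C(C)C`, and the carbonyl compound is the aldehyde `CCCC=O`, butanal. The product is `CCC[C@@H]1OC(=O)[C@]1(C)C(C)C`. It is drawn with a four-membered ring.

What does C7 carry? In the ketene, C7 bears a methyl group and an isopropyl group, and it is doubly bonded to C1. There is no hydrogen on this atom. In the product, C7 has four carbon neighbours: the methyl carbon, the central carbon of the isopropyl group, C1 and C9. It is a quaternary centre of the ring.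

What does C1 carry? In the ketene, C1 has two neighbours, C7 and the ketene's oxygen, with a double bond to each. No group other than these stands on it. In the product, C1 still has its double bond to that oxygen, which stays outside the ring, and it has single bonds to C7 and O3.

What stands at the aldehyde end? C9 bears a hydrogen and an unbranched propyl chain, and it is doubly bonded to O3. O3 has no other neighbour in the aldehyde. In the product, O3 is a ring atom with single bonds to C9 and C1, and C9 keeps its hydrogen and its propyl chain.

How do the atoms close up? Each new bond joins an atom of the ketene to an atom of the aldehyde: C7 to C9, and C1 to O3. The ring of the product runs from C1 through C7 and C9 to O3 and back to C1.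

What does the product have that the reactants lack? Neither reactant has a stereocentre. In the product, C7 and C9 are both stereocentres, and they are neighbours in the ring, each drawn with a defined configuration.

Energies are electronic, at B3LYP-D3(BJ)/def2-SVP in the gas phase, counted from the complex of the two partners; how far a bond has come means the share made of its change in Wiberg bond order between the path's two ends. 28.1 kcal/mol up to the saddle point, -24.6 kcal/mol from end to end of the path. At the saddle point C7-C9 measures 2.36 Å (bond order 0.29) and C1-O3 measures 1.80 Å (bond order 0.42). At the saddle point the two forming bonds have come 35% of their way on the mean; its class, 342 steps computed alike, has a median of 34%, with eight of ten from 29% to 41%: this step lies inside that span. Of these steps the half with a reaction energy of -30.7 kcal/mol or under has its saddle points at a median of 32%, the other half at 36%: 4 points apart, the more downhill half the less far along, but step by step the tie is weak (a correlation of +0.33 between reaction energy and progress; under +0.50): in this class the two halves do not part clearly; this step is of the less downhill half. Beside two other classes computed alike, from the most downhill on, each with its median reaction energy and the median of how far the bonds have come at its saddle points: 46 steps of the kind a 1,3-dipolar cycloaddition of a nitrile ylide to an alkyne: -91.5 kcal/mol, 16%; this step's own class, 342 steps: -30.7 kcal/mol, 34%; 509 steps of the kind a Cope rearrangement: -2.0 kcal/mol, 49%. In this step's class the bonds have come within 7 points of the class's median in eight of ten or more of the steps: so much to allow for on a next step of the class.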